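Question: in the step `ClC(Cl)(Cl)[C:1]([O:8][C@@H:3](c1ccco1)[CH:7]=[CH2:2])=[NH:4]>>ClC(Cl)(Cl)[C:1](=[O:8])[NH:4][CH2:2]/[CH:7]=[CH:3]/c1ccco1`, what is each molecule, and which bonds between labelled atoms are new on the product side and which are gone?

Answer: C1 carries a trichloromethyl group and is bonded to O8 by a single bond and to N4 by a double bond. N4 bears one hydrogen. O8 is joined to C3, and C3 holds a hydrogen, a furan ring, attached through the ring carbon next to the ring oxygen, and a vinyl group made of C7 and C2, with C2 as its methylene end. As drawn, from left to right, this step is a [3,3]-sigmatropic rearrangement of an allylic imidate to an amide (the Overman type).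

The reactant is an open-chain imidate with one stereocentre, C3, and with its furan ring and its vinyl group on that same carbon. The product is a trichloromethyl amide whose nitrogen carries an allyl-type chain ending in the furan ring. The new bond is N4-C2, between the nitrogen and the methylene end. The bond that is gone is O8-C3, between the imidate oxygen and the carbon bearing the furan ring. At the imidate carbon, C1-O8 rises to a double bond and N4-C1 drops to a single bond, which makes O8 the carbonyl oxygen of the amide. In the carbon chain, C3-C7 rises to a double bond and C7-C2 drops to a single bond. C3 is now an alkene carbon bearing one hydrogen and the furan ring, and the stereocentre of the reactant is gone. The new alkene is drawn E. C2 stands between N4 and C7.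

One set of geometries, optimised at B3LYP-D3(BJ)/def2-SVP, serves both levels; each reaction energy is taken between the reactant and the product, each at its lowest located minimum; all energies are electronic energies in the gas phase. For this step the calculation gives a reaction energy of -28.2 kcal/mol at B3LYP-D3(BJ)/def2-SVP and of -26.1 kcal/mol at B3LYP-D3(BJ)/def2-TZVP; that is a shift of +2.1 kcal/mol. In this class, with 279 steps counted, the same change of level shifts the reaction energy by +1.6 kcal/mol in the median, by +0.6 kcal/mol to +2.5 kcal/mol in eight of ten; among those counted, this step lies inside that span. On a further step of the class, the class's rule gives its reaction energy at B3LYP-D3(BJ)/def2-TZVP as the one at B3LYP-D3(BJ)/def2-SVP plus 1.6 kcal/mol, allowing 1.0 kcal/mol, as far as that span reaches from the median; that margin is on the change of level alone. On this step: -28.2 kcal/mol plus 1.6 kcal/mol gives -26.6 kcal/mol, where B3LYP-D3(BJ)/def2-TZVP gives -26.1 kcal/mol; the difference, 0.5 kcal/mol, is inside the margin.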